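In `CC(=O)N(C)[C@@H]1C[C@H:2]2[CH:3]=[CH:7][C@@H:4]1[N:6]=[N:5]2>>CC(=O)N(C)[C@@H]1C[CH:2]=[CH:3][CH:7]=[CH:4]1.[N:5]#[N:6]`, the reacting carbon C4 is bonded to N6, to C7 and to a ring carbon that bears an amide nitrogen, and this nitrogen carries a methyl group and an acetyl group. The other reacting carbon, C2, is bonded to N5, to C3 and to a ring methylene group, which joins C2 to the amide-bearing carbon. The reactant is a single molecule that contains a six-membered ring of four carbon atoms and two adjacent nitrogen atoms, as well as a six-membered ring of carbon atoms alone. N5-N6 is drawn as a double bond and C7-C3 as a double bond. In the reaction, C2-N5 breaks and N6-C4 breaks, and N5 and N6 leave as dinitrogen, in which N5-N6 is a triple bond. C2-C3 rises to a double bond, C4-C7 rises to a double bond, and C7-C3 drops to a single bond. Each of C2 and C4 now bears a hydrogen and a double bond in place of its nitrogen. The organic product is a six-membered carbon ring with two double bonds.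

For this reaction's class there is a card (a summary in numbers, counted over reactions of one class), made from 30 reactions that we computed ourselves; as drawn, each is a retro-Diels-Alder loss of dinitrogen from the bridged adduct of an azine and an alkene or allene; all of them start from the adduct of 3-methyl-1,2,4,5-tetrazine, pyridazine or a 1,2,4-triazine, and a monosubstituted alkene, an (E)-1,2-disubstituted alkene, a 1,1-disubstituted alkene or a cyclopropene; each holds 13 to 15 non-hydrogen atoms in all. Electronic energies throughout, at ωB97M-V/def2-TZVP//B3LYP-D3(BJ)/def2-SVP in the gas phase; barriers are measured from the minimum at the reactant end of the path. Eight of ten barriers of the card lie between 9.3 kcal/mol and 12.6 kcal/mol; the median is 10.2 kcal/mol. On its own members, one left out at a time, the card's estimate errs by 1.1 kcal/mol on the mean and stays within two kcal/mol for 83% of them. For this reaction, left out of the count, the card says 10.2 kcal/mol. The barrier that the calculation finds for this reaction is 11.5 kcal/mol. This barrier lies inside the span in which eight of ten of the card's barriers lie. Estimate and calculation lie 1.3 kcal/mol apart, the estimate too low; on the mean the card errs by 1.1 kcal/mol, so this miss is about as large. The card tells the two breaking bonds by their length: in each of its reactions the shorter one and the longer one; at the saddle point, the shorter breaking bond (C2-N5 here) spans 1.77 Å to 1.81 Å over the card's middle eight tenths, is estimated at 1.80 Å and calculated at 1.83 Å; the longer breaking bond (N6-C4 here) spans 1.83 Å to 1.88 Å over the card's middle eight tenths, is estimated at 1.84 Å and calculated at 1.84 Å.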